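`C[N:7](C)Cc1ccc(Br)cc1.[CH3:6][Br:5]`

Let me look at the drawn atoms first. N7 carries two methyl groups and a benzyl group, and the ring of that benzyl group has a bromine para to the methylene. That ring bromine stays where it is on both sides of the arrow. C6 is a methyl carbon, and its one heavy neighbour is Br5. The reaction as drawn is `C[N:7](C)Cc1ccc(Br)cc1.[CH3:6][Br:5]>>C[N+:7](C)(Cc1ccc(Br)cc1)[CH3:6].[Br-:5]`. As drawn, from left to right, this step is a Menshutkin reaction (an amine with an alkyl halide). I read the changes straight off the drawing. N7-C6 forms. C6-Br5 breaks. Two neutral molecules go in, and a cation with a four-bonded N7 and a free bromide come out.

What would one expect from these structures? The forecaster reasoned that the benzyl group and the ring bromine would pull some density from N7. It concluded that N7 should be slightly less nucleophilic than in a simple trialkylamine. The forecaster assumed that methyl bromide would be an easy electrophile with a good leaving group. The forecaster expected a barrier a little above that of a plain trimethylamine attack. Then the far end of the step. The forecaster expected both ions to be solvated well enough to make the step clearly downhill. It mistook the carbon-bromine bond for a strong one, though it is weaker than the carbon-nitrogen bond that replaces it, and reasoned that this trade would limit the gain, and that the cost of full charge separation would limit it too.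

Now I need numbers. What follows is electronic energy at ωB97M-V/def2-TZVP on geometries from B3LYP-D3(BJ)/ma-def2-SVP (with p functions on hydrogen) in a conductor-like polarizable continuum model of acetonitrile wherever nothing else is named, with each barrier counted from the separated molecules; the geometries were optimised in that medium too. The saddle point sits at a 10.3 kcal/mol barrier in electronic energy above the separated molecules at ωB97M-V/def2-TZVP//B3LYP-D3(BJ)/ma-def2-SVP (with p functions on hydrogen) in a conductor-like polarizable continuum model of acetonitrile. Concerning the height of that climb, the blind forecast of 22.0 kcal/mol for the barrier in electronic energy above the separated molecules at ωB97M-V/def2-TZVP//B3LYP-D3(BJ)/ma-def2-SVP (with p functions on hydrogen) in a conductor-like polarizable continuum model of acetonitrile lies 11.7 kcal/mol over the calculated value.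

Next, the zero. The two partners can also start as a complex, and that minimum at the reactant end of the path is a second place to count from. From there the step shows an 11.1 kcal/mol barrier in electronic energy above the complex of the two partners at ωB97M-V/def2-TZVP//B3LYP-D3(BJ)/ma-def2-SVP (with p functions on hydrogen) in a conductor-like polarizable continuum model of acetonitrile. I compare the two zeros at the level of the geometries. Counted from the complex of the two partners the barrier in electronic energy at B3LYP-D3(BJ)/ma-def2-SVP (with p functions on hydrogen) in a conductor-like polarizable continuum model of acetonitrile is 2.2 kcal/mol higher than counted from the separated molecules. One caution: in a basis of this size each partner borrows the other's basis functions once the two are close, which lowers the complex and the transition state by a few kcal/mol against the separated molecules (basis-set superposition).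

Now I hold the zero and the geometries fixed and change only the level of theory. On the geometries optimised at B3LYP-D3(BJ)/ma-def2-SVP (with p functions on hydrogen), the saddle point's and those of the minima on both sides, the barrier in electronic energy above the separated molecules in a conductor-like polarizable continuum model of acetonitrile comes to 4.2 kcal/mol at B3LYP-D3(BJ)/ma-def2-SVP (with p functions on hydrogen), 9.3 kcal/mol at M06-2X/def2-TZVP, 8.0 kcal/mol at PBE0-D3(BJ)/def2-TZVP, 9.8 kcal/mol at ωB97X-D/def2-TZVP and 10.3 kcal/mol at ωB97M-V/def2-TZVP.

The medium comes last, with the geometries held again. Going from the gas phase to a conductor-like polarizable continuum model of acetonitrile at B3LYP-D3(BJ)/ma-def2-SVP (with p functions on hydrogen), both on the geometries optimised in a conductor-like polarizable continuum model of acetonitrile, in electronic energy, lowers the barrier, counted from the separated molecules, by 7.8 kcal/mol. I repeat that comparison with a second continuum. Going from the gas phase to a conductor-like polarizable continuum model of dichloromethane at B3LYP-D3(BJ)/ma-def2-SVP (with p functions on hydrogen), both on the geometries optimised in a conductor-like polarizable continuum model of acetonitrile, in electronic energy, lowers the barrier, counted from the separated molecules, by 6.9 kcal/mol. A third continuum completes the set. Going from the gas phase to a conductor-like polarizable continuum model of water at B3LYP-D3(BJ)/ma-def2-SVP (with p functions on hydrogen), both on the geometries optimised in a conductor-like polarizable continuum model of acetonitrile, in electronic energy, lowers the barrier, counted from the separated molecules, by 8.0 kcal/mol.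

I walk on to where the step leads. The path ends with a reaction energy of -26.9 kcal/mol in electronic energy between the minima at the two ends of the path at ωB97M-V/def2-TZVP//B3LYP-D3(BJ)/ma-def2-SVP (with p functions on hydrogen) in a conductor-like polarizable continuum model of acetonitrile. The step also carries a reaction energy of -29.1 kcal/mol in electronic energy between the minima at the two ends of the path at B3LYP-D3(BJ)/ma-def2-SVP (with p functions on hydrogen) in a conductor-like polarizable continuum model of acetonitrile. The step delivers a reaction energy of -24.3 kcal/mol in electronic energy between the separate, relaxed molecules of the two sides at ωB97M-V/def2-TZVP//B3LYP-D3(BJ)/ma-def2-SVP (with p functions on hydrogen) in a conductor-like polarizable continuum model of acetonitrile. The blind forecast of -14.0 kcal/mol for the reaction energy in electronic energy between the separate, relaxed molecules of the two sides at ωB97M-V/def2-TZVP//B3LYP-D3(BJ)/ma-def2-SVP (with p functions on hydrogen) in a conductor-like polarizable continuum model of acetonitrile lies 10.3 kcal/mol over the calculated value.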